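How far along its path does the saddle point of this step lie, and where does that place the step among others of its class?

At the reactant end of the path, before any bond has started to change, the molecule is a five-membered ring of four nitrogen atoms and one carbon atom. The reaction as drawn is `C[n:6]1[n:4][n:9][c:2](-c2ccc(-c3cccc([N+](=O)[O-])c3)o2)[n:3]1>>C[N-:6][N+:3]#[C:2]c1ccc(-c2cccc([N+](=O)[O-])c2)o1.[N:4]#[N:9]`.

As drawn, from left to right, this step is a loss of dinitrogen from a 2,5-disubstituted tetrazole to a nitrile imine.

Going round the ring from the atom that bears the methyl group, the sequence is N6, N4, N9, C2, N3, and N3 closes back onto N6. N6 carries the methyl group, the one substituent on a ring nitrogen. C2, the only ring carbon, carries a furan ring through a furan carbon next to the furan oxygen. The other carbon next to that oxygen carries a phenyl ring, and this phenyl ring has a nitro group meta to the furan link. N4, N9 and N3 carry no substituent. N4 and N9 are neighbours; N4 is bonded to N6, and N9 is bonded to C2.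

Two bonds break: C2-N9 and N6-N4. These two cuts lie on either side of the pair N4 and N9, which leaves as dinitrogen, with N4-N9 drawn as a triple bond in that molecule. N6, N3 and C2 stay joined as an open chain, and this chain is the nitrile imine. In it, N6 bears the methyl group and the formal negative charge, N3 bears the formal positive charge, and C2 is joined to N3 by a drawn triple bond. No new bond joins atoms that were apart in the reactant: each pair bonded in the products is already bonded in the ring. The methyl group on N6, the furan ring on C2 and the nitro group on its phenyl ring all stand outside the bonds that change.

A bond's progress is the share made of its change in Wiberg bond order from end to end of the path; the energies, electronic, in the gas phase, at B3LYP-D3(BJ)/def2-SVP, count from the minimum at the reactant end of the path. 43.9 kcal/mol up to the saddle point, +21.9 kcal/mol from end to end of the path. At the saddle point C2-N9 measures 1.81 Å (bond order 0.52) and N6-N4 measures 2.12 Å (bond order 0.36). There the two breaking bonds have come 67% of their way on the mean; in its class, 256 steps computed alike, the median is 68% and eight of ten lie between 67% and 70%: this step lies at the lower edge of that span, within a point of its end. Of these steps the half with a reaction energy of +19.1 kcal/mol or under has its saddle points at a median of 68%, the other half at 68%: within a point of each other: in this class the two halves do not part; this step is of the more uphill half. Three classes, computed alike and ordered by their median reaction energies, each with that median and, behind it, the median of how far the bonds have come at its saddle points: 69 steps of the kind a 1,3-dipolar cycloaddition of a nitrile ylide to an alkyne: -89.7 kcal/mol, 17%; 62 steps of the kind a 1,3-dipolar cycloaddition of a nitrone to an imine: -12.4 kcal/mol, 44%; this step's own class, 256 steps: +19.1 kcal/mol, 68%. On a next step of this step's class allow for 2 points to either side of the class's median: eight of ten or more of its steps lie within that.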